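`C[S@@:8](=O)[O:6][CH2:1][C:4]#[C:7]c1cccc(Cl)c1>>C[S:8](=O)(=[O:6])[C:7](c1cccc(Cl)c1)=[C:4]=[CH2:1]`

`C[S@:8](=O)[O:6][CH2:1][C:4]#[C:7]C1CC1>>C[S:8](=O)(=[O:6])[C:7](C1CC1)=[C:4]=[CH2:1]`

The pair shown is made of two reactions of a single class: each time, from left to right as drawn, a [2,3] rearrangement of a propargyl sulfinate to an allenyl sulfone.

Both reactions share one chain of reacting atoms. On the left-hand side, in the 3-chlorophenyl member and the cyclopropyl member alike, a sulfur S8 bearing a methyl group and an oxygen is bonded to O6; O6 is bonded to the methylene carbon C1; C1 is bonded to C4; and C4 is triply bonded to C7. On the right-hand side of each reaction stands an allenyl sulfone, in which S8 bears two oxygens and is bonded to C7, while C1 is the methylene end of the allene C1, C4, C7. The bond C7-S8 forms, a bond the left-hand side lacks, and C1-O6 breaks. On the right-hand side, C4-C1 and O6-S8 are drawn as double bonds, and C7-C4, triple on the left, is drawn as a double bond. The one group that is changed stands on C7: a 3-chlorophenyl ring in the 3-chlorophenyl member, a cyclopropyl ring in the cyclopropyl member. It is bonded directly to that reacting atom on both sides, on the alkyne carbon at the left and, at the right, on the allene carbon that also bears S8.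

Neither the kind of energy nor the medium changes: each number is an electronic reaction energy in the gas phase; lower means further towards the negative; at 1.0 kcal/mol or less apart, two reaction energies are too close to call; the structures of reactants and products were optimised once, at B3LYP-D3(BJ)/def2-SVP, and both levels use them; for both members the reaction energy is taken between the reactant and the product, each at its lowest located minimum, right-hand side less left-hand side.

For the reaction energy at B3LYP/def2-SVP the calculation returns 5.7 kcal/mol for the 3-chlorophenyl member and 4.3 kcal/mol for the cyclopropyl member; the two differ by 1.4 kcal/mol, with the cyclopropyl member the lower.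

At B3LYP-D3(BJ)/def2-SVP the 3-chlorophenyl member shows a reaction energy of 1.5 kcal/mol, the cyclopropyl member one of 0.8 kcal/mol; with a difference of 0.7 kcal/mol no lower member is named.

Run the cyclopropyl member's reaction forwards and the 3-chlorophenyl member's backwards, on paper: the energy of that exchange is the cyclopropyl member's reaction energy less the 3-chlorophenyl member's.

The shifts from B3LYP/def2-SVP to B3LYP-D3(BJ)/def2-SVP are -4.2 kcal/mol (the 3-chlorophenyl member) and -3.5 kcal/mol (the cyclopropyl member); the difference reads -1.4 kcal/mol at B3LYP/def2-SVP and -0.7 kcal/mol at B3LYP-D3(BJ)/def2-SVP and so changes by 0.7 kcal/mol.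

Within the class (41 counted pairs from 35 reactions), the median shift of a reaction energy is 2.6 kcal/mol in size, the median change of a difference 0.5 kcal/mol; eight in ten differences change by 1.9 kcal/mol or less; 14 pairs can be ranked at B3LYP/def2-SVP, and at B3LYP-D3(BJ)/def2-SVP the ranking is unchanged in 7, reversed in none and lost, as too close, in 7; this pair was itself counted for the class.

If a pair is a new one of this class, the difference at B3LYP/def2-SVP is kept as the estimate at B3LYP-D3(BJ)/def2-SVP, with 1.9 kcal/mol either way covering eight cases out of ten; of the 14 ranked pairs the ranking survives in 7; for a single reaction energy the median shift is 2.6 kcal/mol: at least twice a difference's 0.5 kcal/mol; the counts compare one setting with the other and give no verdict on either level.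

For this pair the rule is off by 0.7 kcal/mol, a miss within the 1.9 kcal/mol that covers eight pairs in ten; and a ranking is possible at B3LYP/def2-SVP (the cyclopropyl member lower) but not at B3LYP-D3(BJ)/def2-SVP.

How often such an estimate holds was counted on some computed cases of the class; for further cases it may hold less often.

A basis as small as def2-SVP describes oxidised sulfur poorly. On the same geometries the more reliable ωB97M-V/def2-TZVP gives reaction energies of -11.2 kcal/mol for the 3-chlorophenyl member and -12.0 kcal/mol for the cyclopropyl member. In electronic energy each step is therefore downhill, not uphill.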